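`C([CH:8]=[CH2:4])N(C(c1oc2ccccc2c(=O)c1)=O)c1c(-c2nnn(CCO)c2)ccc(C)[c:2]1`

Two bonds have to be looked at, C4-C2 and C4-C8, in `C([CH:8]=[CH2:4])N(C(c1oc2ccccc2c(=O)c1)=O)c1c(-c2nnn(CCO)c2)ccc(C)[c:2]1>>o1c(cc(c2c1cccc2)=O)C(N1c2c(-c3cn(CCO)nn3)ccc(C)[c:2]2[CH2:4][CH:8]C1)=O`. Read from the drawing, C4-C2 forms and C4-C8 turns into a single bond; no drawn bond breaks. The step is a closure of a six-membered ring by an aryl radical at an allyl group.

What sits around the reacting atoms? C2 is the ring carbon drawn with an unpaired electron, and it lies between the carbon bearing the methyl group and the carbon bearing the nitrogen. That nitrogen also carries a carbonyl group and the allyl group. C4 is the terminal methylene of the allyl group, and C8 is its inner carbon. The triazole ring with its hydroxyethyl chain stands on the benzene ring too, next to the nitrogen-bearing carbon. In the product C8 bears the unpaired electron, and C4 is a methylene between C2 and C8.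

How close do C4 and C2 come at the transition state? Has the double bond between C4 and C8 changed there at all? The drawing is silent on both, and only the computed structures answer. The transition state has C4-C2 of length 2.34 Å at the transition state and a C4-C8 distance of 1.34 Å in the transition structure. Beside that stand the two sides: the reactant has a C4-C8 length of 1.32 Å at the reactant end, and the product has C4-C8 measuring 1.49 Å at the product end of the path. And the new bond in the product? The optimised structure shows C4-C2 measuring 1.51 Å at the product end of the path.

Now the height has to be known. For the energies, numbers mean gas-phase electronic energy, counted from the path's first minimum. The source of both energies and geometries is OrbMol v2, which is a neural network potential. How high is the step? The computation shows a barrier of 3.9 kcal/mol. One question remains: how much energy separates the two sides? The step comes out with a reaction energy of -39.3 kcal/mol, from start to end of the path. The path started from one starting conformer. The potential was trained to match ωB97M-V/def2-TZVPD.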